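`C[C:4](=[O:7])[C@H:1](c1ccccn1)[SiH:8](C)C`

Notes to self: what "the barrier" means for this step. C1 carries a hydrogen, the dimethylsilyl group through Si8, and a pyridine ring joined at the ring carbon next to the ring nitrogen. It also sits next to C4, the carbonyl carbon, which holds a methyl group and is double-bonded to O7. Si8 itself carries a hydrogen and two methyl groups. As drawn, the whole change is `C[C:4](=[O:7])[C@H:1](c1ccccn1)[SiH:8](C)C>>C/[C:4]([O:7][SiH:8](C)C)=[CH:1]\c1ccccn1`.

As drawn, from left to right, this step is a 1,3-shift of a silyl group from carbon to oxygen.

Reading the two sides against each other: Si8-O7 forms and Si8-C1 breaks. C1-C4 rises to a double bond and C4-O7 drops to a single bond.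

Now the expectations from the structures alone. The forecaster pictured a single concerted migration with silicon briefly carrying five groups. The forecaster reasoned that silicon would take a fifth ligand with ease. Negative charge should build on C1 as Si8 leaves, and the pyridine ring should spread it onto the ring nitrogen. The forecaster concluded that this help would pull the barrier down. The forecaster judged the new silicon-oxygen bond very strong and expected the new carbon-carbon double bond to gain from conjugation with the pyridine ring, so the product should lie clearly downhill.

Time for energies. What follows is electronic energy at ωB97M-V/def2-TZVP on geometries from B3LYP-D3(BJ)/def2-SVP in the gas phase wherever nothing else is named, with each barrier counted from the reactant at its lowest located minimum.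

The saddle point then stands at a 25.1 kcal/mol barrier in electronic energy above the reactant at its lowest located minimum at ωB97M-V/def2-TZVP//B3LYP-D3(BJ)/def2-SVP in the gas phase.

The blind forecast of 27.0 kcal/mol for the barrier in electronic energy above the reactant at its lowest located minimum at ωB97M-V/def2-TZVP//B3LYP-D3(BJ)/def2-SVP in the gas phase lies 1.9 kcal/mol over the calculated value and counts as a hit.

Next question: where does the count start? The path has a starting point of its own, and from there the calculation has a 24.8 kcal/mol barrier in electronic energy above the minimum at the reactant end of the path at ωB97M-V/def2-TZVP//B3LYP-D3(BJ)/def2-SVP in the gas phase.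

Now the same saddle point under other functionals and basis sets. Keeping the structures of the saddle point and of the minima on both sides as B3LYP-D3(BJ)/def2-SVP gave them, the barrier in electronic energy above the reactant at its lowest located minimum in the gas phase is 27.0 kcal/mol at B3LYP-D3(BJ)/def2-SVP, 25.3 kcal/mol at B3LYP/6-31G(d), 28.8 kcal/mol at M06-2X/6-311+G(d,p), 26.9 kcal/mol at M06-2X/6-31G(d) and 25.1 kcal/mol at ωB97M-V/def2-TZVP.

Taking the shifts one at a time, going from B3LYP-D3(BJ)/def2-SVP to B3LYP/6-31G(d)//B3LYP-D3(BJ)/def2-SVP, in electronic energy in the gas phase, lowers the barrier, counted from the reactant at its lowest located minimum, by 1.7 kcal/mol. Next, going from B3LYP-D3(BJ)/def2-SVP to M06-2X/6-311+G(d,p)//B3LYP-D3(BJ)/def2-SVP, in electronic energy in the gas phase, raises the barrier, counted from the reactant at its lowest located minimum, by 1.8 kcal/mol. The third one: going from B3LYP-D3(BJ)/def2-SVP to M06-2X/6-31G(d)//B3LYP-D3(BJ)/def2-SVP, in electronic energy in the gas phase, moves the barrier, counted from the reactant at its lowest located minimum, by 0.1 kcal/mol, which counts as about the same.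

Continuum solvent comes last, two models for each of two solvents. Going from the gas phase to a conductor-like polarizable continuum model of acetonitrile at B3LYP-D3(BJ)/def2-SVP, in electronic energy, moves the barrier, counted from the reactant at its lowest located minimum, by 0.9 kcal/mol, which counts as about the same. Then, going from the gas phase to the SMD (solvation model based on density) continuum model of acetonitrile at B3LYP-D3(BJ)/def2-SVP, in electronic energy, moves the barrier, counted from the reactant at its lowest located minimum, by 0.4 kcal/mol, which counts as about the same. For the second solvent, going from the gas phase to a conductor-like polarizable continuum model of toluene at B3LYP-D3(BJ)/def2-SVP, in electronic energy, moves the barrier, counted from the reactant at its lowest located minimum, by 0.5 kcal/mol, which counts as about the same. Its other model: going from the gas phase to the SMD (solvation model based on density) continuum model of toluene at B3LYP-D3(BJ)/def2-SVP, in electronic energy, moves the barrier, counted from the reactant at its lowest located minimum, by 0.3 kcal/mol, which counts as about the same.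

Last question: where does the step lead?

The step comes to a -9.6 kcal/mol reaction energy in electronic energy between the minima at the two ends of the path at ωB97M-V/def2-TZVP//B3LYP-D3(BJ)/def2-SVP in the gas phase.

Another figure is a -10.3 kcal/mol reaction energy in electronic energy between the minima at the two ends of the path at B3LYP-D3(BJ)/def2-SVP in the gas phase.

The third figure is a -9.3 kcal/mol reaction energy in electronic energy between the separate, relaxed molecules of the two sides at ωB97M-V/def2-TZVP//B3LYP-D3(BJ)/def2-SVP in the gas phase.

The blind forecast of -14.0 kcal/mol for the reaction energy in electronic energy between the separate, relaxed molecules of the two sides at ωB97M-V/def2-TZVP//B3LYP-D3(BJ)/def2-SVP in the gas phase lies 4.7 kcal/mol under the calculated value.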